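`C#[C:5][C:1](N)(N=C)[C-:2]=[NH2+:3]`

The question is how high the barrier is for the shift of an ethynyl group from C1 to C2 in four members differing in the group on C1, and what changes along with it.

In every member C1 carries an amino group, the ethynyl group through C5, the group that varies, and C2. C2 has a formal negative charge and is double-bonded to N3, which bears two hydrogens and a formal positive charge. The step, drawn for the methylideneamino member, is `C#[C:5][C:1](N)(N=C)[C-:2]=[NH2+:3]>>C#[C:5]/[C:2]([NH2:3])=[C:1](\N)N=C`. C2-C5 forms and C1-C5 breaks. C2-N3 drops to a single bond, and C1-C2 rises to a double bond. At the transition state C1, C2 and C5 form a three-membered ring, with C2-N3 outside it.

The varied group stands directly on C1 in all four members, one bond from C2. In `C#[C:5][C:1](N)([C-:2]=[NH2+:3])N=C` it is the methylideneamino group, attached through nitrogen. In the three others it is attached through carbon: the methyl group in `C#[C:5][C:1](C)(N)[C-:2]=[NH2+:3]`, the vinyl group in `C#[C:5][C:1](N)([C-:2]=[NH2+:3])C=C` and the iminomethyl (trans) group in `[H]/N=C/[C:1](N)([C:5]#C)[C-:2]=[NH2+:3]`. The methylideneamino, vinyl and iminomethyl (trans) groups each have a double bond beginning at the atom bound to C1, and the methyl group has none.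

The forecaster pictured C1 growing electron-poor as the ethynyl group moved to C2. It reasoned that the barrier would depend on how well the group on C1 supported that center and conjugated with the new double bond. The forecaster expected that the methylideneamino member would have the lowest barrier, because its nitrogen lone pair could feed into the emptying orbital on C1. The vinyl member was expected to come next, through allylic conjugation. The methyl group should give only weak help, and it was expected to sit behind vinyl. The forecaster judged that the iminomethyl (trans) member would have the highest barrier, because its carbon-nitrogen double bond should pull electron density away from C1.

What follows is electronic energy at ωB97M-V/def2-TZVP on geometries from B3LYP-D3(BJ)/def2-SVP in the gas phase wherever nothing else is named, with each barrier counted from the minimum at the reactant end of the path. The blind forecast that the barriers would rise in the order the methylideneamino member, the vinyl member, the methyl member and the iminomethyl (trans) member holds as far as the calculation tells them apart: in rising order of the barrier in electronic energy above the minimum at the reactant end of the path at ωB97M-V/def2-TZVP//B3LYP-D3(BJ)/def2-SVP in the gas phase: the vinyl member, 26.7 kcal/mol, and the methylideneamino member, 26.8 kcal/mol, about the same; the methyl member, 28.8 kcal/mol; the iminomethyl (trans) member, 30.5 kcal/mol. These values cover a range of 3.8 kcal/mol between the lowest and the highest value of the barrier in electronic energy above the minimum at the reactant end of the path at ωB97M-V/def2-TZVP//B3LYP-D3(BJ)/def2-SVP in the gas phase in the series. The geometry calculations, taken alone, cover a range of 4.0 kcal/mol between the lowest and the highest value of the barrier in electronic energy above the minimum at the reactant end of the path at B3LYP-D3(BJ)/def2-SVP in the gas phase in the series.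

The first quantity to set beside the barriers is the reaction energy. In rising order of the reaction energy in electronic energy between the minima at the two ends of the path at ωB97M-V/def2-TZVP//B3LYP-D3(BJ)/def2-SVP in the gas phase: the iminomethyl (trans) member, -41.3 kcal/mol, and the vinyl member, -41.3 kcal/mol, about the same; the methylideneamino member, -39.6 kcal/mol; the methyl member, -36.0 kcal/mol. Does the reaction energy go along with the barrier here?

Among the four members, in two of the four pairs that differ in both, the lower barrier in electronic energy above the minimum at the reactant end of the path at ωB97M-V/def2-TZVP//B3LYP-D3(BJ)/def2-SVP in the gas phase goes with the lower reaction energy between the minima at the two ends of the path, in the other two with the higher: the two do not go one way together; in one further pair the barrier differs though the reaction energy does not.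

Next come the bond lengths at the transition state. The optimised saddle points show lengths of 1.69 Å for C2-C5 and 1.64 Å for C1-C5 at the transition state of the methylideneamino member and lengths of 1.66 Å for C2-C5 and 1.62 Å for C1-C5 at the transition state of the methyl member. The other two structures have lengths of 1.67 Å for C2-C5 and 1.61 Å for C1-C5 at the transition state of the vinyl member and lengths of 1.69 Å for C2-C5 and 1.61 Å for C1-C5 at the transition state of the iminomethyl (trans) member.

Bond orders are Wiberg bond orders in the IAO basis, at B3LYP-D3(BJ)/def2-SVP. The transition state is central in all four members. Bond by bond, C2-C5 has made 54% of its change in bond order at the transition state of the methylideneamino member, and C1-C5 has made 34% of its change in bond order. Alongside it, C2-C5 has made 56% of its change in bond order at the transition state of the methyl member, while C1-C5 has made 32% of its change in bond order. C2-C5 has made 55% of its change in bond order at the transition state of the vinyl member; C1-C5 has made 31% of its change in bond order. In the same terms, C2-C5 has made 51% of its change in bond order at the transition state of the iminomethyl (trans) member, and C1-C5 has made 32% of its change in bond order.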